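In `O=C[C:9]#[N+:8][S-:1].CC[C:5]#[C:3]C(=O)OC>>CC[c:5]1[s:1][n:8][c:9](C=O)[c:3]1C(=O)OC`, a formyl group sits on C9, next to the positively charged N8, and the negatively charged S1 stands at the other end of the chain C9, N8, S1. The alkyne carries a methyl ester group on C3 and an ethyl group on C5. The step drawn here, read from left to right, is a 1,3-dipolar cycloaddition of a nitrile sulfide to an alkyne. Two bonds form, C9-C3 and S1-C5, and the product is a five-membered ring of S1, N8, C9, C3 and C5 that keeps all three groups: the formyl group on C9, the ester group on C3 and the ethyl group on C5. The saddle point and the minima on both sides were optimised at B3LYP-D3(BJ)/def2-SVP; every other level here is a single point on those geometries. How high is the barrier to this step, what does the reaction energy come to, and how far do both numbers differ from level to level? Energies are given in electronic energy at B3LYP-D3(BJ)/def2-SVP in the gas phase, unless something else is named, and a barrier is counted from the separated molecules. The step has a barrier in electronic energy above the separated molecules at B3LYP-D3(BJ)/def2-SVP in the gas phase that comes to 2.2 kcal/mol. Its counterpart for the whole step is a reaction energy in electronic energy between the separate, relaxed molecules of the two sides at B3LYP-D3(BJ)/def2-SVP in the gas phase that comes to -86.9 kcal/mol. Next comes a level that differs in the basis set alone. On those geometries, the calculation gives a barrier in electronic energy above the separated molecules at B3LYP-D3(BJ)/6-31G(d)//B3LYP-D3(BJ)/def2-SVP in the gas phase that comes to 2.2 kcal/mol. Set against B3LYP-D3(BJ)/def2-SVP, B3LYP-D3(BJ)/6-31G(d)//B3LYP-D3(BJ)/def2-SVP moves the barrier, counted from the separated molecules, by 0.1 kcal/mol, which counts as about the same, both in electronic energy in the gas phase. For the whole step, the calculation has a reaction energy in electronic energy between the separate, relaxed molecules of the two sides at B3LYP-D3(BJ)/6-31G(d)//B3LYP-D3(BJ)/def2-SVP in the gas phase that comes to -87.7 kcal/mol. The remaining three levels each bring a functional of their own, and they share one basis set. What barrier belongs to M06-2X/def2-TZVP? On the same geometries, the result is a barrier in electronic energy above the separated molecules at M06-2X/def2-TZVP//B3LYP-D3(BJ)/def2-SVP in the gas phase that comes to 8.2 kcal/mol. Set against B3LYP-D3(BJ)/def2-SVP, M06-2X/def2-TZVP//B3LYP-D3(BJ)/def2-SVP raises the barrier, counted from the separated molecules, by 6.0 kcal/mol, both in electronic energy in the gas phase. The reaction energy beside it is a reaction energy in electronic energy between the separate, relaxed molecules of the two sides at M06-2X/def2-TZVP//B3LYP-D3(BJ)/def2-SVP in the gas phase that comes to -88.2 kcal/mol. And with ωB97M-V/def2-TZVP, what are the two numbers? The calculation arrives at a barrier in electronic energy above the separated molecules at ωB97M-V/def2-TZVP//B3LYP-D3(BJ)/def2-SVP in the gas phase that comes to 6.8 kcal/mol. Set against B3LYP-D3(BJ)/def2-SVP, ωB97M-V/def2-TZVP//B3LYP-D3(BJ)/def2-SVP raises the barrier, counted from the separated molecules, by 4.6 kcal/mol, both in electronic energy in the gas phase. For the two sides of the step, it has a reaction energy in electronic energy between the separate, relaxed molecules of the two sides at ωB97M-V/def2-TZVP//B3LYP-D3(BJ)/def2-SVP in the gas phase that comes to -95.2 kcal/mol. The third of these levels, on the same geometries, returns a barrier in electronic energy above the separated molecules at ωB97X-D/def2-TZVP//B3LYP-D3(BJ)/def2-SVP in the gas phase that comes to 9.7 kcal/mol. Set against B3LYP-D3(BJ)/def2-SVP, ωB97X-D/def2-TZVP//B3LYP-D3(BJ)/def2-SVP raises the barrier, counted from the separated molecules, by 7.5 kcal/mol, both in electronic energy in the gas phase. Closing the series stands a reaction energy in electronic energy between the separate, relaxed molecules of the two sides at ωB97X-D/def2-TZVP//B3LYP-D3(BJ)/def2-SVP in the gas phase that comes to -91.2 kcal/mol.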